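I start with the drawing, atom by atom. The step is `CO[C:8](=O)[CH-:2]S(C)(=O)=O.CC/[CH:4]=[CH:6]/[CH:9]=[O:1]>>CC[C@H:4]([C@@H:2](S(C)(=O)=O)[C:8](=O)OC)/[CH:6]=[CH:9]/[O-:1]`.

One partner is the anion `CO[C:8](=O)[CH-:2]S(C)(=O)=O`. Its C2 carries the formal negative charge and one hydrogen. On C2 sits a sulfonyl group, with a methyl group and two oxygens on the sulfur. Next to C2 stands C8, the carbonyl carbon of the methyl ester. C8 holds a doubly bonded oxygen and an oxygen that bears a methyl group.

The other partner is `CC/[CH:4]=[CH:6]/[CH:9]=[O:1]`. I read it along the chain. C4 carries an ethyl group and one hydrogen. C4 is double bonded to C6. C6 is joined to C9, the aldehyde carbon, and C9 is double bonded to O1. So the chain holds two double bonds with one single bond between them.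

Now the other side of the arrow: `CC[C@H:4]([C@@H:2](S(C)(=O)=O)[C:8](=O)OC)/[CH:6]=[CH:9]/[O-:1]`. C2 and C4 are joined there, so C2-C4 forms. That is the one new bond, and nothing breaks. The sulfonyl group and the ester group both stay on C2. The ethyl group stays on C4. C4-C6 drops to a single bond. C6-C9 rises to a double bond. C9-O1 drops to a single bond. O1 now carries the formal negative charge, and C2 carries none. That is my bond list, and I commit to it. The atoms to watch are C2, C4, C6, C9 and O1.

The step drawn here, read from left to right, is a conjugate addition to an unsaturated carbonyl compound.

Along the path the bonds change in one stage.

I fix my terms now. Unless something else is named, an energy here is an electronic energy at B3LYP-D3(BJ)/ma-def2-SVP (with p functions on hydrogen) in a conductor-like polarizable continuum model of dimethyl sulfoxide, and a barrier is counted from the complex of the two partners; the geometries were optimised in that medium too. Bond orders are Wiberg bond orders in the IAO basis and charges are IAO charges.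

I take the two atoms of the new bond, C2 and C4. At 1% of the stretch of the path in which the bonds change the electronic energy at B3LYP-D3(BJ)/ma-def2-SVP (with p functions on hydrogen) in a conductor-like polarizable continuum model of dimethyl sulfoxide is 2.9 kcal/mol above the complex of the two partners, with C2-C4 at 2.77 Å (bond order 0.06).

Where does the transition state lie? The transition state comes at 61% of the stretch of the path in which the bonds change.

How far has the bond change come there? Judged by how far the bond change has come at the transition state, 49% (under 40% early, over 60% late), the transition state is central; the per cent of the stretch says where it lies on the way, which is another measure.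

How high is the barrier? The calculation finds a barrier of 8.7 kcal/mol in electronic energy above the complex of the two partners at B3LYP-D3(BJ)/ma-def2-SVP (with p functions on hydrogen) in a conductor-like polarizable continuum model of dimethyl sulfoxide. Beside it stands a barrier of 12.4 kcal/mol in electronic energy above the complex of the two partners at ωB97M-V/def2-TZVP//B3LYP-D3(BJ)/ma-def2-SVP (with p functions on hydrogen) in a conductor-like polarizable continuum model of dimethyl sulfoxide.

I return to C2 and C4 past the saddle point. At 99% of the stretch of the path in which the bonds change the electronic energy at B3LYP-D3(BJ)/ma-def2-SVP (with p functions on hydrogen) in a conductor-like polarizable continuum model of dimethyl sulfoxide is 0.4 kcal/mol above the complex of the two partners, with C2-C4 at 1.61 Å (bond order 0.91).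

The point at 99% of that stretch is not the path's end: its energy stands 3.6 kcal/mol above the minimum at the product end of the path. The step comes out with a reaction energy of -3.2 kcal/mol in electronic energy between the minima at the two ends of the path at B3LYP-D3(BJ)/ma-def2-SVP (with p functions on hydrogen) in a conductor-like polarizable continuum model of dimethyl sulfoxide.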